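Every bond stays in place across this step, and each atom keeps the same neighbours on both sides.

`COC(=O)C(=C(/C)c1cc(OC)cc(OC)c1)/[C:7](=C\c1ccccc1)[C:3](=O)[N:9]1[CH2:2][CH2:1][N:6]([CH3:8])[CH2:5][CH2:4]1`

No bond forms or breaks: this is a piperazine ring leaving its chair. The moving part is the ring C2-C1-N6-C5-C4-N9, with N6 and N9 facing each other across it. N9 carries the carbonyl carbon C3, which leads out to C7 and the dienyl chain with its phenyl ring, dimethoxyphenyl ring and methyl ester. N6 carries the methyl carbon C8. The chair is the one in which C8 on N6 is equatorial. From the chair the ring goes over to a twist-boat.

The forecast started from a saturated six-membered carbocycle, where leaving the chair means climbing to a half-chair-like crest and settling some way up in the twist-boat. N9, it reasoned, is held almost planar by its amide carbonyl C3, so that end of the ring is already somewhat flattened and needs little torsional change, while eclipsing about C2-N9 and C4-N9 costs less than about a carbon-carbon bond; both effects pointed to a barrier slightly below the carbocyclic value. At N6 the methyl C8 was expected to stay roughly pseudo-equatorial through the twist, adding only a small penalty through gauche contacts with the hydrogens on C1 and C5, and the nitrogen was thought able to adjust its pyramid to ease the crest. The dienyl acyl group beyond the amide was taken to point away from the ring and mostly follow along. Relief of strain between the amide plane and the hydrogens on C2 and C4 was thought to favour the twist form slightly, against some loss of dispersion contact between the ring and the aryl groups. The forecast therefore settled on a barrier a little under the carbocyclic one and a twist-boat clearly above the chair.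

Energies are electronic, for the gas phase, and a barrier counts from the starting minimum. OrbMol v2, a neural network potential taught on ωB97M-V/def2-TZVPD results, gave the structures and energies; only one starting conformer was followed. The ring crosses a saddle point 9.2 kcal/mol above the start. For the barrier the guess was 9.3 kcal/mol, 0.1 kcal/mol too high. Counted from the start, the final form is 6.3 kcal/mol higher. For end minus start the guess was 4.8 kcal/mol, 1.5 kcal/mol too low. The twist-boat sits behind a return barrier of 2.9 kcal/mol. The total pucker of the ring reads 0.62 Å at the saddle point, against 0.56 Å in the chair and 0.75 Å in the twist-boat. The sum of the three bond angles at N6 moves from about 330° through 333° at the saddle point to about 335°. The departure from flat about C3-N9 is about 15° at the saddle point. Other ways out of this chair, and the other chair, were not computed.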